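`COC(=O)[N-:4][N+:1](C)=[CH2:2].O=C[CH:9]=[CH2:7]`

The bonds C2-C9 and N4-C7 have to be made in `COC(=O)[N-:4][N+:1](C)=[CH2:2].O=C[CH:9]=[CH2:7]>>COC(=O)[N:4]1[N:1](C)[CH2:2][C@@H:9](C=O)[CH2:7]1`.

The step drawn here, read from left to right, is a 1,3-dipolar cycloaddition of an azomethine imine to an alkene.

Has anything to be broken outright? Two bonds form, and no bond breaks. C2-N1 drops to a single bond, and C9-C7 drops to a single bond. No atom leaves either molecule, and no hydrogen changes its place.

What does the azomethine imine bring to these changes? Its reacting chain runs from C2 through N1 to N4. C2 is a methylene end, joined by a double bond to N1. N1 carries a methyl group and the formal positive charge. N4, joined to N1 by a single bond, carries the formal negative charge and a methoxycarbonyl group.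

What does the alkene bring? Its double bond joins C7, a methylene end, to C9. C9 carries one hydrogen and a formyl group. The carbon-oxygen double bond of that formyl group stands unchanged on both sides of the reaction, as does the one in the methoxycarbonyl group.

Which end meets which? The carbon end of the azomethine imine, C2, is joined to C9, the alkene carbon with the formyl group. The nitrogen end, N4, is joined to C7, the methylene end of the alkene.

What is new in the product? A ring of five atoms closes, running N4, N1, C2, C9, C7. Both nitrogens are now neutral, and C9 is a stereocentre bearing the formyl group and one hydrogen.

Geometries from B3LYP-D3(BJ)/def2-SVP; on them electronic energies in the gas phase, barriers from the complex of the two partners. From the separated molecules this step's barrier at B3LYP-D3(BJ)/def2-SVP reads -7.7 kcal/mol: the minus sign means that the saddle point lies below them; they first bind to a complex 9.5 kcal/mol below them, and from that complex the barriers here are counted. One caution: in a basis of this size each partner borrows the other's basis functions once the two are close, which lowers the complex and the transition state by a few kcal/mol against the separated molecules (basis-set superposition).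

The barrier of this step: 1.8 kcal/mol at B3LYP-D3(BJ)/def2-SVP; 3.5 kcal/mol at ωB97M-V/def2-TZVP; the move, +1.7 kcal/mol. Eight of ten of the 133 steps of its class computed alike show a move between +2.5 kcal/mol and +4.4 kcal/mol, with a median of +3.7 kcal/mol: this step lies under the lower end of that span. Add the class's median to a barrier at B3LYP-D3(BJ)/def2-SVP: in eight of ten or more of these steps the sum lay within 1.2 kcal/mol of the barrier at ωB97M-V/def2-TZVP; on a next step of the class allow for as much. For this step the sum is 5.5 kcal/mol and the barrier at ωB97M-V/def2-TZVP 3.5 kcal/mol: 2.0 kcal/mol apart, outside the allowance; taken as it is, the barrier at B3LYP-D3(BJ)/def2-SVP misses that at ωB97M-V/def2-TZVP by 1.7 kcal/mol; this step is one of the 133 steps counted.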